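Which groups sit on the reacting atoms in `CC(C)O[C@@H:6]1[CH2:5][C:7](=O)[CH2:9]1>>CC(C)O[CH:6]=[CH2:9].O=[C:7]=[CH2:5]`?

As drawn, from left to right, this step is a [2+2] cycloreversion of a cyclobutanone to a ketene and an alkene.

The reactant has a ring of four carbons. C7 carries the carbonyl oxygen and is bonded to the methylene carbons C5 and C9. C6, bonded to both C5 and C9, carries one hydrogen and the isopropoxy group, attached through its oxygen.

Which bonds change, and what does each product contain? Two bonds break: C5-C6 and C9-C7. C6-C9 rises to a double bond in isopropyl vinyl ether, where the isopropoxy group stands on C6 and C9 is the methylene end. C5-C7 rises to a double bond in the ketene, where the oxygen stands on C7 and C5 is the methylene end.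

Nothing was optimised in a solvent model: the gas-phase geometries are kept, and the energy in such a model is computed on them as they are; every barrier is taken from the reactant at its lowest located minimum; the barriers told here are electronic energies, all at B3LYP-D3(BJ)/def2-SVP.

From a conductor-like polarizable continuum model of acetonitrile to the SMD (solvation model based on density) continuum model of acetonitrile this step's barrier goes from 32.3 kcal/mol to 33.1 kcal/mol; the shift with the change of model is +0.8 kcal/mol.

Looking at all 53 counted steps of this class, the shift of the barrier has +1.1 kcal/mol as its median and +0.8 kcal/mol to +1.4 kcal/mol as the span of eight in ten; this step is one of the counted; it lies at the lower edge of that span.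

Turning to a further step of this class, add 1.1 kcal/mol to the value in the conductor-like model of acetonitrile, and the result estimates that step's barrier in the SMD model of acetonitrile, in most cases within 0.3 kcal/mol (so far does the span reach from its median); such a margin leaves each model's own error aside.

Carried out on this step, the rule gives 32.3 kcal/mol plus 1.1 kcal/mol, that is 33.4 kcal/mol, while the SMD model of acetonitrile gives 33.1 kcal/mol; the gap, 0.3 kcal/mol, lies inside the margin; without the 1.1 kcal/mol of the rule the gap is 0.8 kcal/mol.

How often such an estimate holds was counted on some computed cases of the class; for further cases it may hold less often.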